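Two bonds have to be made in `N#C[C:1]#[N+:5][O-:7].COc1ccc(S(=O)(=O)[C:2]#[N:3])cc1>>COc1ccc(S(=O)(=O)[c:2]2[o:7][n:5][c:1](C#N)[n:3]2)cc1`: C1-N3 forms and O7-C2 forms, both in the same step. As drawn, no bond has to be broken outright: C1-N5 and N3-C2 are triple bonds in the two partners and ring bonds in the product. One partner, `N#C[C:1]#[N+:5][O-:7]`, is the same in every member. It is a chain of atoms with a cyano group on C1, then N5 with a positive formal charge, then O7 with a negative one. The other partner, `COc1ccc(S(=O)(=O)[C:2]#[N:3])cc1`, holds a cyano group on the sulfur of a sulfonyl group, with C2 bonded to sulfur and N3 at the open end. The two ends of the chain, C1 and O7, meet the two atoms of that triple bond, N3 and C2. C1 pairs with N3, and O7 pairs with C2.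

The result is `COc1ccc(S(=O)(=O)[c:2]2[n:3][c:1](C#N)[n:5][o:7]2)cc1`, with a ring of five atoms: C2, O7, N5, C1, N3 and back to C2. In this ring, N3 stands between the two ring carbons, and O7 stands between N5 and C2. C1 keeps its cyano group, and C2 keeps the sulfonyl group. All four members build this same ring with the same atoms, and at the transition state the reacting atoms form a ring of five atoms in each of them.

What differs is the group on sulfur, seen in `[N:3]#[C:2]S(=O)(=O)c1ccc(Cl)cc1`, `Cc1ccc(S(=O)(=O)[C:2]#[N:3])cc1` and `CCS(=O)(=O)[C:2]#[N:3]` beside the partner already drawn. That group touches no reacting atom: sulfur stands between it and C2. The 4-methoxyphenyl, 4-chlorophenyl and 4-methylphenyl members form one group, each with a six-membered carbon ring on sulfur and its substituent on the ring position opposite sulfur. The ethyl member stands apart, with a chain of two carbons on sulfur and no ring there.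

Three questions are open. How high is the climb to the saddle point in each member? Which other quantity changes from member to member along with it? And where does the ethyl member stand beside the three members with a ring on sulfur?

The energies need a stated convention: the level is ωB97M-V/def2-TZVP//B3LYP-D3(BJ)/def2-SVP in the gas phase, the energies are given in electronic energy and a barrier is counted from the complex of the two partners, unless something else is named. How high, then, is each barrier? In rising order of the barrier in electronic energy above the complex of the two partners at ωB97M-V/def2-TZVP//B3LYP-D3(BJ)/def2-SVP in the gas phase: the 4-chlorophenyl member, 18.3 kcal/mol, and the 4-methoxyphenyl member, 18.4 kcal/mol, and the ethyl member, 18.5 kcal/mol, and the 4-methylphenyl member, 18.9 kcal/mol, about the same. The computed barriers cover a range of 0.6 kcal/mol between the lowest and the highest value of the barrier in electronic energy above the complex of the two partners at ωB97M-V/def2-TZVP//B3LYP-D3(BJ)/def2-SVP in the gas phase in the series.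

Next comes the other end of the path, the finished ring with its two new bonds. Does the reaction energy change from member to member along with the barrier? In rising order of the reaction energy in electronic energy between the minima at the two ends of the path at ωB97M-V/def2-TZVP//B3LYP-D3(BJ)/def2-SVP in the gas phase: the 4-chlorophenyl member, -54.8 kcal/mol, and the 4-methoxyphenyl member, -54.7 kcal/mol, and the 4-methylphenyl member, -54.3 kcal/mol, about the same; the ethyl member, -53.0 kcal/mol.

The saddle point itself remains, with its distances and its charges. The bond orders are of Wiberg's kind, in the IAO basis and the charges are IAO charges, at B3LYP-D3(BJ)/def2-SVP. How far have the two new bonds come, and does either distance change with the group on sulfur? The transition state is early in all four members. For the three members with a ring on sulfur, the optimised structures have lengths of 2.03 Å for C1-N3 and 2.22 Å for O7-C2 at the transition state of the 4-chlorophenyl member, lengths of 2.02 Å for C1-N3 and 2.24 Å for O7-C2 at the transition state of the 4-methoxyphenyl member and lengths of 2.03 Å for C1-N3 and 2.23 Å for O7-C2 at the transition state of the 4-methylphenyl member. Beside them stand lengths of 2.02 Å for C1-N3 and 2.26 Å for O7-C2 at the transition state of the ethyl member.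

Of the reacting atoms, C2 is the one bonded directly to sulfur, and the varied group lies just beyond that sulfur. What charge does this atom carry at the saddle point in each member? The calculation finds -0.13 e on C2 at the transition state of the 4-chlorophenyl member, -0.12 e on C2 at the transition state of the 4-methoxyphenyl member and -0.12 e on C2 at the transition state of the 4-methylphenyl member. The fourth value is -0.13 e on C2 at the transition state of the ethyl member.

O7 is the atom that pairs with C2 in the new bond, and it began with a negative formal charge in the drawing. What does it carry at the same point? The three members with a ring on sulfur have -0.29 e on O7 at the transition state of the 4-chlorophenyl member, -0.29 e on O7 at the transition state of the 4-methoxyphenyl member and -0.29 e on O7 at the transition state of the 4-methylphenyl member. The remaining value is -0.30 e on O7 at the transition state of the ethyl member.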